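`C[C:2]([CH:5]=[CH2:7])=[CH2:9].O=C1C[C:6](=[CH2:8])C(=O)O1>>C[C:2]1=[CH:5][CH2:7][CH2:8][C@@:6]2(CC(=O)OC2=O)[CH2:9]1`

`F[C:2]([CH:5]=[CH2:7])=[CH2:9].O=C1C[C:6](=[CH2:8])C(=O)O1>>O=C1C[C@:6]2(C(=O)O1)[CH2:9][C:2](F)=[CH:5][CH2:7][CH2:8]2`

Each of the two reactions drawn here, read from left to right, is a Diels-Alder reaction.

One change separates the two drawings: the methyl member carries a methyl group on C2 of the diene, and the fluoro member carries a fluoro group on that same carbon. The methyl member's diene is isoprene, a chain of four carbons running C9, C2, C5, C7, with double bonds at C2-C9 and C7-C5. Both members share one partner, itaconic anhydride: a five-membered anhydride ring whose carbon C6 holds an exocyclic methylene, C8, through a double bond.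

In both reactions two bonds form, C7-C8 and C9-C6. Nothing breaks outright. C2-C9 drops to a single bond, C7-C5 drops to a single bond, C8-C6 drops to a single bond, and C5-C2 rises to a double bond. The varied group sits on C2, which forms no new bond to the partner; C2 is directly bonded to C9, an atom where a new bond forms, and to C5.

Each product is a spiro compound: a new six-membered ring of C2, C5, C7, C8, C6 and C9 shares C6 with the intact anhydride ring. The varied group remains on C2, at the new ring's double bond.

Either member's barrier starts from the separated molecules; both levels use one set of geometries, optimised at B3LYP-D3(BJ)/def2-SVP; gaps of 1.0 kcal/mol or less are left uncalled; the numbers compared are electronic energies in the gas phase.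

At B3LYP-D3(BJ)/def2-SVP one finds a barrier of 9.8 kcal/mol for the methyl member and of 10.8 kcal/mol for the fluoro member: the two lie 1.0 kcal/mol apart, too close to call.

At B3LYP-D3(BJ)/def2-TZVP the calculation gives 13.3 kcal/mol for the methyl member and 14.5 kcal/mol for the fluoro member; between the two lies a gap of 1.2 kcal/mol, the methyl member being the lower.

Set against B3LYP-D3(BJ)/def2-SVP, B3LYP-D3(BJ)/def2-TZVP moves the methyl member's barrier by +3.5 kcal/mol and the fluoro member's by +3.7 kcal/mol; taken as the fluoro member's barrier less the methyl member's, the gap is +1.0 kcal/mol at B3LYP-D3(BJ)/def2-SVP and +1.2 kcal/mol at B3LYP-D3(BJ)/def2-TZVP, a move of 0.2 kcal/mol.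

Among 3,505 counted pairs that 3,749 reactions of the class form, a single barrier moves by a median of 4.1 kcal/mol, the gap of a pair by a median of 0.3 kcal/mol, signs left aside; eight of ten gaps stay within 0.7 kcal/mol; 2,051 of the pairs have a gap that is called at B3LYP-D3(BJ)/def2-SVP: at B3LYP-D3(BJ)/def2-TZVP the order is kept in 1,809 of these, turned round in 2 and too close to call in 240; this pair is one of those counted.

For a further pair of this class, the gap at B3LYP-D3(BJ)/def2-TZVP is usually found within 0.7 kcal/mol of the gap at B3LYP-D3(BJ)/def2-SVP; the barriers themselves move at least twice as far: 4.1 kcal/mol in the median against 0.3 kcal/mol; none of these numbers says how accurate either level is.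

For this pair the gap's move is 0.2 kcal/mol: within the 0.7 kcal/mol that covers eight cases of ten; and an order that cannot be called at B3LYP-D3(BJ)/def2-SVP is called at B3LYP-D3(BJ)/def2-TZVP: the lower barrier is the methyl member's.

How often such an estimate holds was counted on some computed cases of the class; for further cases it may hold less often.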